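The ring of reacting atoms at the saddle point of this step has five members, and the labelled reaction names them: `CC(=O)[N-:8]/[N+:7](C)=[N:5]/C.FC(F)(F)[C:1]#[CH:6]>>CC(=O)[N:8]1[N:7](C)[N:5](C)[CH:6]=[C:1]1C(F)(F)F`. Three of the five are nitrogens of `C/[N:5]=[N+:7](\C)[N-:8]C(C)=O`, where N8, N7 and N5 stand in a row. N8 carries the acetyl group and the formal negative charge. N7 carries a methyl group and the formal positive charge. N5 carries the second methyl group and is drawn with a double bond to N7. The other two ring members are the carbons of the triple bond in `[CH:6]#[C:1]C(F)(F)F`: C1 bears the trifluoromethyl group, and C6 bears the hydrogen.

N5 and N8 are the two ends of the nitrogen row, and each end takes up one carbon of the triple bond. Two bonds form in the same step, N5-C6 and N8-C1. N5-N7 drops to a single bond, and C6-C1 drops to a double bond. N7-N8 is drawn as a single bond on both sides of the arrow.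

Nothing leaves: every atom of the two reactants is found again in `CC(=O)[N:8]1[C:1](C(F)(F)F)=[CH:6][N:5](C)[N:7]1C`. That product is a five-membered ring of three nitrogens and two carbons, and it carries no formal charges as drawn. Each ring nitrogen keeps its own substituent, and the hydrogen stays on C6. C1 is joined to N8, so the trifluoromethyl and acetyl groups stand on neighbouring ring atoms. C6 is joined to N5, so the ring carbon with the hydrogen neighbours a methyl-bearing nitrogen. The drawings settle which bonds change in this step. The height of its barrier is a matter for the calculation.

Each number in a solvent rests on single points at the gas-phase geometries, in electronic energy at B3LYP-D3(BJ)/def2-SVP, and is set against the gas phase; the barrier is counted from the complex of the two partners; up to 0.5 kcal/mol counts as about the same. For this step the calculation finds a barrier of 13.1 kcal/mol in the gas phase. In acetonitrile the conductor-like model leaves the barrier unchanged to the tenth of a kcal/mol and SMD lowers it by 0.7 kcal/mol: the first counts as about the same as in the gas phase. In toluene the conductor-like model raises the barrier by 0.1 kcal/mol and SMD lowers it by 0.8 kcal/mol: the first counts as about the same as in the gas phase. In the conductor-like model the barrier comes out about the same in acetonitrile and in toluene: 0.1 kcal/mol apart. By charge is meant the IAO charge. The labelled atoms are the nitrogens N5, N7 and N8 and the carbons C1 and C6, and at them N5-C6 and N8-C1 form, N5-N7 drops to a single bond and C6-C1 drops to a double bond. At the transition state the labelled atoms bear 0.15 e less charge, signs aside, than at the reactant end of the path. Of every 100 of the 7,221 steps computed alike whose labelled atoms bear over 0.10 e less charge, signs aside, at the transition state, acetonitrile in the conductor-like model lowers the barrier in 31, leaves it about the same in 37 and raises it in 32: this step is one of the 37 with about the same barrier; in SMD acetonitrile lowers this step's barrier.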